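Start with what sits on and next to the reacting atoms in the drawing: `Cl[C:5]#[N+:2][O-:7].O=C1C=C(F)C(=O)[CH:6]=[CH:8]1>>O=C1C=C(F)C(=O)[C@@H:6]2[C:5](Cl)=[N:2][O:7][C@H:8]12`. The step drawn here, read from left to right, is a 1,3-dipolar cycloaddition of a nitrile oxide to an alkene.

The nitrile oxide is a short chain: chlorine on C5, C5 triple-bonded to N2, and N2 singly bonded to O7. As drawn, N2 carries the formal plus charge and O7 the formal minus charge. Chlorine is the one substituent on C5.

The alkene partner is a fluorinated benzoquinone: a six-membered ring with two carbonyl groups opposite each other and two ring double bonds. C6 and C8 are the two ends of one of those double bonds, and each bears one hydrogen. Fluorine stands on neither of them; it sits on the other ring double bond. C6 and C8 each have a carbonyl carbon as ring neighbour. The carbonyl beside C6 has the fluorine-bearing carbon on its other side. The carbonyl beside C8 has the hydrogen-bearing carbon of that other double bond on its other side.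

Two bonds form: C5-C6 and O7-C8. The carbon end of the nitrile oxide goes to C6, and its oxygen end goes to C8. The C5-N2 triple bond is drawn as a double bond in the product, and C6-C8 drops to a single bond. At the saddle point the reacting atoms form a ring of five atoms.

The product has a new five-membered ring of C5, N2, O7, C8 and C6, sharing C6-C8 with the six-membered ring. C5 now bears chlorine and a double bond to N2, C6 and C8 are drawn as stereocentres with one hydrogen each, and the formal charges are gone. The fluorine-bearing double bond and both carbonyl groups are drawn unchanged.

Both barriers are electronic energies in the gas phase, counted from the complex of the two partners, on geometries from B3LYP-D3(BJ)/def2-SVP. From the separated molecules this step's barrier at B3LYP-D3(BJ)/def2-SVP reads 1.4 kcal/mol; they first bind to a complex 7.5 kcal/mol below them, and from that complex the barriers here are counted. Keep basis-set superposition in mind: with a double-zeta basis, partners that sit close use each other's basis functions, so the complex and the saddle point both come out a few kcal/mol too low relative to the separated molecules. This step's barrier is 8.9 kcal/mol at B3LYP-D3(BJ)/def2-SVP and 9.7 kcal/mol at B3LYP-D3(BJ)/def2-TZVP: it moves by +0.8 kcal/mol. Of its class 1,474 steps are computed alike: for them that move has a median of +0.7 kcal/mol, and eight of ten lie between +0.1 kcal/mol and +1.2 kcal/mol: this step lies inside that span. What to allow for on a next step of this class computed alike: 0.6 kcal/mol around the barrier at B3LYP-D3(BJ)/def2-SVP with the class's median added, as in eight of ten or more of these steps. This step's own sum, 9.6 kcal/mol, misses its barrier at B3LYP-D3(BJ)/def2-TZVP by 0.1 kcal/mol: within the allowance; without the median added the miss is 0.8 kcal/mol; this step is itself among the 1,474 steps counted.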